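Start with what the drawing settles: `C[N+:5](=[CH2:4])[N-:1]C(=O)C(F)(F)F.FC(F)(F)[C:9]#[CH:6]>>C[N:5]1[CH2:4][CH:6]=[C:9](C(F)(F)F)[N:1]1C(=O)C(F)(F)F`. In the molecule on the left, N1 carries a formal negative charge and the trifluoroacetyl group. N5 carries a formal positive charge and a methyl group, and C4 is a methylene end doubly bound to N5. In the other molecule, C9 bears the trifluoromethyl group and C6 bears one hydrogen. C4-C6 and N1-C9 must form, so a five-membered ring closes. C4-N5 drops to a single bond, and C6-C9 drops to a double bond. The step drawn here, read from left to right, is a 1,3-dipolar cycloaddition of an azomethine imine to an alkyne.

What could be argued from these structures alone? The forecaster reasoned that the trifluoroacetyl group delocalized the negative charge into the carbonyl. It reasoned that the dipole should then be somewhat less reactive. The forecaster expected the distortion on the way to the transition state to fall on C4 and on the bending of the alkyne. The forecaster reasoned that bending an alkyne out of linearity cost more than bending an alkene, and it judged the barrier by that cost. The forecaster reasoned that two new sigma bonds replaced two pi bonds, and it expected the exchange to release energy. It expected the lost charge delocalization of the dipole to trim that release somewhat.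

So how high is the climb, and on what scale? Here, unless something else is named, an energy here is an electronic energy at ωB97M-V/def2-TZVP on geometries from B3LYP-D3(BJ)/def2-SVP in the gas phase and a barrier is counted from the separated molecules. The calculation arrives at a barrier of 14.2 kcal/mol at ωB97M-V/def2-TZVP//B3LYP-D3(BJ)/def2-SVP in the gas phase, in electronic energy, above the separated molecules. On the height of that saddle point, the blind forecast of 14.0 kcal/mol for the barrier in electronic energy above the separated molecules at ωB97M-V/def2-TZVP//B3LYP-D3(BJ)/def2-SVP in the gas phase turned out 0.2 kcal/mol too low, which counts as a hit.

Is that the only figure to ask for? Zero-point motion brings a barrier of 14.9 kcal/mol at ωB97M-V/def2-TZVP//B3LYP-D3(BJ)/def2-SVP in the gas phase, in electronic energy with zero-point energy, above the separated molecules. Enthalpy comes to a barrier of 14.6 kcal/mol at ωB97M-V/def2-TZVP//B3LYP-D3(BJ)/def2-SVP in the gas phase, in enthalpy, above the separated molecules. The free energy of activation is the free-energy difference between the transition state and its starting point, the quantity that sets the rate constant of the step. The harmonic treatment yields a barrier of 27.9 kcal/mol at ωB97M-V/def2-TZVP//B3LYP-D3(BJ)/def2-SVP in the gas phase, in free energy (harmonic, 1 atm), above the separated molecules. What of the low modes? Their treatment brings a barrier of 28.5 kcal/mol at ωB97M-V/def2-TZVP//B3LYP-D3(BJ)/def2-SVP in the gas phase, in free energy (low modes after Grimme, 1 atm), above the separated molecules. And the standard state? Its change brings a barrier of 26.0 kcal/mol at ωB97M-V/def2-TZVP//B3LYP-D3(BJ)/def2-SVP in the gas phase, in free energy (harmonic, 1 M), above the separated molecules. Paired with the low-mode treatment, it brings a barrier of 26.6 kcal/mol at ωB97M-V/def2-TZVP//B3LYP-D3(BJ)/def2-SVP in the gas phase, in free energy (low modes after Grimme, 1 M), above the separated molecules.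

Where does the count start? Everything so far starts from the separated molecules. The other candidate is the minimum at the reactant end of the path, and there the calculation has a barrier of 13.5 kcal/mol at ωB97M-V/def2-TZVP//B3LYP-D3(BJ)/def2-SVP in the gas phase, in electronic energy, above the complex of the two partners. The free-energy count from that zero comes to a barrier of 15.6 kcal/mol at ωB97M-V/def2-TZVP//B3LYP-D3(BJ)/def2-SVP in the gas phase, in free energy (low modes after Grimme, 1 M), above the complex of the two partners.

Where does the step lead? The path ends at a reaction energy of -54.7 kcal/mol at ωB97M-V/def2-TZVP//B3LYP-D3(BJ)/def2-SVP in the gas phase, in electronic energy, between the minima at the two ends of the path. A second figure is a reaction energy of -54.6 kcal/mol at B3LYP-D3(BJ)/def2-SVP in the gas phase, in electronic energy, between the minima at the two ends of the path. A third figure is a reaction energy of -60.5 kcal/mol at ωB97M-V/def2-TZVP//B3LYP-D3(BJ)/def2-SVP in the gas phase, in electronic energy, between the separate, relaxed molecules of the two sides. The blind forecast of -43.0 kcal/mol for the reaction energy in electronic energy between the separate, relaxed molecules of the two sides at ωB97M-V/def2-TZVP//B3LYP-D3(BJ)/def2-SVP in the gas phase turned out 17.5 kcal/mol too high.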